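`COC(=O)C[C:7](=[O:4])[CH:2]=[C:6]=[O:1].FC(F)(F)[CH:5]=[O:3]`

Colleagues, let us begin with what sits on the reacting atoms. C7 is a ketone carbon: it carries O4, and a methylene links it to the methyl ester group. C2 is bonded to C7 and carries one hydrogen. C6 is the central carbon of the ketene, doubly bonded to C2 and to O1. In the other partner, C5 carries O3, one hydrogen and the trifluoromethyl group. On the board we write the step as `COC(=O)C[C:7](=[O:4])[CH:2]=[C:6]=[O:1].FC(F)(F)[CH:5]=[O:3]>>COC(=O)C[C:7]1=[CH:2][C:6](=[O:1])[O:3][C@H:5](C(F)(F)F)[O:4]1`.

Two bonds form, O4-C5 and C6-O3. In the same step C7-C2 rises to a double bond, and O4-C7, C2-C6 and C5-O3 each drop to a single bond. The product as drawn holds a six-membered ring. As drawn, from left to right, this step is a [4+2] cycloaddition of an alpha-oxoketene with a carbonyl compound to a 1,3-dioxin-4-one.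

What should we look for? The forecaster reasoned that the ketene carbon C6 would be the more eager acceptor. It reasoned that O3 would be the more available donor, probably mistakenly, since the trifluoromethyl group should leave O3 a poorer donor than O4. It expected C6-O3 to develop before O4-C5. The forecaster concluded that the path should run in two stages, with the first bond largely formed before the second engages. The forecaster reasoned that a reactive ketene and an activated aldehyde would fix the height of the barrier. The transition state should be central because the leading bond would be well advanced while the trailing one would be barely started.

Now we walk the path from the reactant end. The level is B3LYP-D3(BJ)/def2-SVP in the gas phase and the energies are given in electronic energy, unless something else is named; a barrier is counted from the complex of the two partners. By bond order is meant the Wiberg bond order in the IAO basis. Our eyes go to O4-C5 and C6-O3. 1% into the stretch of the path in which the bonds change, the electronic energy at B3LYP-D3(BJ)/def2-SVP in the gas phase stands at 1.8 kcal/mol above the complex of the two partners; O4-C5 is 2.25 Å long (bond order 0.11), C6-O3 is 2.53 Å long (0.04).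

Where does the transition state lie? The transition state comes at 45% of the stretch of the path in which the bonds change. How high is it? The climb comes out as a barrier of 7.5 kcal/mol in electronic energy above the complex of the two partners at ωB97M-V/def2-TZVP//B3LYP-D3(BJ)/def2-SVP in the gas phase. Beside it stands a barrier of 4.3 kcal/mol in electronic energy above the complex of the two partners at B3LYP-D3(BJ)/def2-SVP in the gas phase. The blind forecast of 14.0 kcal/mol for the barrier in electronic energy above the complex of the two partners at B3LYP-D3(BJ)/def2-SVP in the gas phase was 9.7 kcal/mol too high.

As for the position of the saddle point, the blind forecast that the transition state would be central does not hold: the two forming bonds have made 25% of their change in bond order at the transition state, on average: by that measure (under 40% early, over 60% late) it is early; where it lies on the way, in per cent of the stretch, is another measure. Do O4-C5 and C6-O3 change together or one after the other? The blind forecast that C6-O3 would change before O4-C5 along the path has the numbers leaning against it: they put O4-C5 ahead, though not by enough on every measure for a firm call. The forecast that the path would run in two stages does not hold: the path has a single stage.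

Then we return to O4-C5 and C6-O3 beyond the saddle point. 77% into the stretch of the path in which the bonds change, the electronic energy at B3LYP-D3(BJ)/def2-SVP in the gas phase stands at 6.1 kcal/mol below the complex of the two partners; O4-C5 is 1.63 Å long (bond order 0.71), C6-O3 is 1.70 Å long (0.60). At 77% of that stretch the path is not yet at its end: the energy there lies 18.5 kcal/mol above the minimum at the product end of the path. Over the path the calculation gives a -24.6 kcal/mol reaction energy in electronic energy between the minima at the two ends of the path at B3LYP-D3(BJ)/def2-SVP in the gas phase.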